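Two bonds have to be made in `CO/[CH:5]=[CH:7]/[CH:6]=[CH2:4].C[C:3](c1ccco1)=[S:2]>>CO[C@@H:5]1[CH:7]=[CH:6][CH2:4][C@:3](C)(c2ccco2)[S:2]1`: C4-C3 and C5-S2. As drawn, from left to right, this step is a hetero-Diels-Alder reaction of a diene with a thiocarbonyl compound. What are you looking at on the left? One molecule is a butadiene with a methoxy group, an open chain of four carbons in the order C4, C6, C7, C5, with double bonds at C4-C6 and C5-C7 and a single bond at C6-C7. The other is the thiocarbonyl compound, in which S2 is doubly bonded to C3. What sits at the reacting atoms? C4 is a methylene end with two hydrogens. C5 carries one hydrogen and the methoxy group, joined through its oxygen. C3 carries a methyl group and a furan ring, bonded through the ring carbon next to the furan oxygen. S2 carries nothing beyond C3. And on the right? You find one molecule, a six-membered ring of S2, C3, C4, C6, C7 and C5, with sulfur as its only ring heteroatom. C3-S2, C4-C6 and C5-C7 each drop to a single bond, and C6-C7 rises to a double bond. No atom leaves a partner. The drawing gives C3 and C5 each a defined configuration.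

By reaction energy is meant the difference between the separate, relaxed molecules of the two sides; electronic energies in the gas phase are used throughout; both levels are run on one set of geometries, from B3LYP-D3(BJ)/def2-SVP. This step's reaction energy is -26.5 kcal/mol at B3LYP-D3(BJ)/def2-SVP and -31.9 kcal/mol at ωB97M-V/def2-TZVP; the shift is -5.4 kcal/mol. Over 160 counted steps of this class, the same change of level shifts the reaction energy by -3.8 kcal/mol in the median, by -5.9 kcal/mol to -1.6 kcal/mol in eight of ten; among those counted, this step lies inside that span. For a further step of this class, its reaction energy at B3LYP-D3(BJ)/def2-SVP less 3.8 kcal/mol stands for the one at ωB97M-V/def2-TZVP, allowing 2.2 kcal/mol (how far that span reaches from its median); such a margin covers the move from one level to the other and says nothing of the error left at the second; 2.2 kcal/mol of margin on a median of 3.8 kcal/mol is more than half: what carries to a further step is the direction of the shift more than its size. Worked on this step, -26.5 kcal/mol less 3.8 kcal/mol makes -30.3 kcal/mol; at ωB97M-V/def2-TZVP the calculation gives -31.9 kcal/mol; the difference, 1.6 kcal/mol, is inside the margin; taken over unchanged, the value at B3LYP-D3(BJ)/def2-SVP would lie 5.4 kcal/mol from the one at ωB97M-V/def2-TZVP.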